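The question: how does the step `C/[N:4]=[C:7](\C)[O:1][c:9]1ccc(F)cc1>>C[N:4]([C:7](C)=[O:1])[c:9]1ccc(F)cc1` run from left to right, and how high is its barrier?

On the left, in `C/[N:4]=[C:7](\C)[O:1][c:9]1ccc(F)cc1`, N4 carries a methyl group and a double bond to C7, C7 carries a second methyl group and O1, and O1 is bonded to C9, the ring carbon that stands para to the fluorine. On the right, in `C[C:7](=[O:1])[N:4](C)[c:9]1ccc(F)cc1`, N4 carries the methyl group, C7 and C9, and C7 carries its methyl group and a double bond to O1. C9-N4 forms and C9-O1 breaks. C7-N4 drops to a single bond and O1-C7 rises to a double bond. The step drawn here, read from left to right, is a Chapman rearrangement.

The forecaster pictured N4 reaching across C7 toward C9 through a cyclic arrangement of N4, C7, O1 and C9. It reasoned that this arrangement and the partial disruption of the ring's electron sextet should both add to the barrier. The forecaster argued that N4 must engage C9 before C9-O1 can break, since a free aryl cation would be untenable. It concluded that C9-N4 would change ahead of C9-O1. It expected one stage with one transition state and no intermediate. The forecaster reasoned that a more stable product would pull the transition state toward the reactant side. It judged that the cyclic geometry would force the two bonds to comparable partial order at the saddle, so the transition state should be central.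

For the path itself, energies are given in electronic energy at B3LYP-D3(BJ)/def2-SVP in the gas phase, unless something else is named, and a barrier is counted from the minimum at the reactant end of the path. Bond orders are Wiberg bond orders in the IAO basis. The bonds to watch are C9-N4 and C9-O1: at 1% of the stretch of the path in which the bonds change the electronic energy at B3LYP-D3(BJ)/def2-SVP in the gas phase is 18.6 kcal/mol above the minimum at the reactant end of the path, with C9-N4 at 2.23 Å (bond order 0.06), C9-O1 at 1.43 Å (0.93).

Where does the transition state lie? The transition state comes at 44% of the stretch of the path in which the bonds change.

How high does the path climb? The calculation gives a 42.7 kcal/mol barrier in electronic energy above the minimum at the reactant end of the path at ωB97M-V/def2-TZVP//B3LYP-D3(BJ)/def2-SVP in the gas phase. Beside it stands a 41.9 kcal/mol barrier in electronic energy above the minimum at the reactant end of the path at B3LYP-D3(BJ)/def2-SVP in the gas phase. The blind forecast of 42.0 kcal/mol for the barrier in electronic energy above the minimum at the reactant end of the path at B3LYP-D3(BJ)/def2-SVP in the gas phase lies 0.1 kcal/mol over the calculated value and counts as a hit.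

On the position of the saddle, the blind forecast that the transition state would be central holds: the two forming and breaking bonds have made 46% of their change in bond order at the transition state, on average: by that measure (under 40% early, over 60% late) it is central; where it lies on the way, in per cent of the stretch, is another measure.

In which sequence do C9-N4 and C9-O1 change? The blind forecast that C9-N4 would change before C9-O1 along the path stays open: the calculation does not settle it.

For the shape of the path, the forecast that the path would run in one stage holds: along the path the bonds change in one stage.

C9-N4 and C9-O1 are worth a second look: at 73% of the stretch of the path in which the bonds change the electronic energy at B3LYP-D3(BJ)/def2-SVP in the gas phase is 22.0 kcal/mol above the minimum at the reactant end of the path, with C9-N4 at 1.61 Å (bond order 0.86), C9-O1 at 2.02 Å (0.15). At 73% of that stretch the path is not yet at its end: the energy there lies 40.9 kcal/mol above the minimum at the product end of the path. The calculation finds a reaction energy of -18.9 kcal/mol in electronic energy between the minima at the two ends of the path at B3LYP-D3(BJ)/def2-SVP in the gas phase.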